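The ketone `C=C(C)[C:9](C)=[O:7]` carries a methyl group and an isopropenyl group on its carbonyl carbon, C9, which is double-bonded to O7. The amine `C[N:8](C)[CH3:4]` has three methyl groups on N8, and C4 is one of them. The product `C=C(C)[C:9](C)([O:7][CH3:4])[N:8](C)C` is a single molecule in which C9 holds both the dimethylamino group and a methoxy group. Setting the drawings side by side, N8-C9 forms, C4-O7 forms and C4-N8 breaks, while C9-O7 drops to a single bond. The four reacting atoms close a ring of four atoms at the transition state.

What would one make of this with the drawings alone? The forecaster reasoned that two neutral molecules with nothing to steady a separation of charge should face a costly step. It argued that the methyl group could not be handed over in the straight backside arrangement, so a sharply bent front-side geometry at C4 would have to be paid for. The forecaster judged C9 to be a mediocre electrophile, since the carbonyl group is conjugated and substituted, and it thought that attraction between the fragments would give a small amount back. On geometry, the forecaster pictured the lone pair on N8 engaging C9, which should make O7 a good enough nucleophile and N8 a good enough leaving group for the methyl shift. It expected N8-C9 to be close to a normal ammonium-type single bond at the saddle point. It expected C4 to sit as a flattened methyl group between N8 and O7, with C4-N8 stretched to around the middle of its change.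

The saddle point and the energies are the RGD1 data set's: electronic energies at B3LYP-D3/TZVP in the gas phase, each side as the set optimised it, each molecule on its own. The set assigned the saddle point to this reaction with a trained classifier and reports no path followed from it at a DFT level. Bond orders (Wiberg, IAO basis) and IAO charges are ours, at B3LYP-D3(BJ)/def2-SVP on the set's geometries.

The optimised saddle point has N8-C9 at 1.54 Å and C4-O7 at 2.10 Å and C4-N8 at 2.10 Å at the transition state. For the new bond to nitrogen, the forecast of 1.58 Å for N8-C9 was 0.04 Å too long, which counts as a hit. The forecast of 2.05 Å for C4-N8 was 0.05 Å too short, which counts as a hit. How far has each bond come? In bond-order terms, N8-C9 has made 86% of its change in bond order, and C4-O7 has made 45% of its change in bond order. Comparing the nitrogen's two bonds: the forecast that N8-C9 would be further along than C4-N8 at the transition state holds: at the transition state, C4-N8 is less advanced than N8-C9; by the shares of their change, 86% for N8-C9 and 57% for C4-N8. As for the carbonyl bond, the calculation finds C9-O7 with a bond order of 1.11. On where the saddle point lies between the two sides, this is a late transition state.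

Now the energies. Reaching this four-membered ring costs a 70.1 kcal/mol barrier above the separate reactants. Against that number, the blind forecast of 68.0 kcal/mol for the barrier was 2.1 kcal/mol too low. Between the two sides there is a 6.3 kcal/mol reaction energy. The way back has a reverse barrier above the product that comes to 63.8 kcal/mol.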